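On seeing `C/C=C(C)/C=C/N` and `CC1=C[C@@H](N)[C@@H]1C`, the forecaster thought of a thermal ring closure in which the two ends of the open carbon chain would roll toward each other. The drawn structures carry this reading. In `C/[CH:2]=[C:3](C)/[CH:9]=[CH:7]/N` the chain runs from C2 through C3 and C9 to C7. C2 bears a methyl group, C3 bears a second methyl group, and C7 bears the amino group. In `C[C@H:2]1[C@H:7](N)[CH:9]=[C:3]1C` the same four carbons make up a ring of four atoms. C7-C2 forms. C3-C2 drops to a single bond, C3-C9 rises to a double bond, and C9-C7 drops to a single bond. No bond breaks.

The forecaster reasoned that the barrier would be set by the twisting that the double bonds must undergo on the way to the new single bond. It reasoned that the amino group on C7 would push electron density into that end of the chain, and that this should bring the barrier below that of an unsubstituted chain. The two methyl groups were expected to cancel in their net effect. The barrier should still be high, the forecaster argued, since a four-membered ring has to be made. The forecaster held that trading the open chain for a small ring with one double bond would cost energy, and that the saddle point should therefore lie on the product side of the path. For the distance between the two ends, the forecaster pictured an overlap that would be under way with the new bond still incomplete, and it reasoned that the pull toward the product should tighten this distance somewhat.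

Now the calculation. The path has a single stage. The geometry of the saddle point shows C7-C2 at 2.15 Å at the transition state, and the closed ring has C7-C2 at 1.59 Å at the product end of the path. For the electronic side, the bond orders are of Wiberg's kind, in the IAO basis and the charges are IAO charges, at B3LYP-D3(BJ)/def2-SVP. The calculation gives C7-C2 with a bond order of 0.52 at the transition state, and C7-C2 stands at 52% of its change in bond order. Around the ring it gives C3-C2 with a bond order of 1.27, C3-C9 with a bond order of 1.59 and C9-C7 with a bond order of 1.23. The charges on the two ends answer the question of polarisation. The calculation gives C2 with a charge of -0.17 e at the reactant end of the path and C7 with a charge of -0.02 e. At the saddle point it gives C2 with a charge of -0.19 e at the transition state and C7 with a charge of 0.00 e.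

The heights remain, and for them energies are given in electronic energy at ωB97M-V/def2-TZVP//B3LYP-D3(BJ)/def2-SVP in the gas phase, unless something else is named, and a barrier is counted from the minimum at the reactant end of the path. For the closure the calculation gives a barrier of 34.9 kcal/mol in electronic energy above the minimum at the reactant end of the path at ωB97M-V/def2-TZVP//B3LYP-D3(BJ)/def2-SVP in the gas phase. From the open chain to the ring it gives a reaction energy of 8.4 kcal/mol in electronic energy between the minima at the two ends of the path at ωB97M-V/def2-TZVP//B3LYP-D3(BJ)/def2-SVP in the gas phase.

The guesses can now be taken one at a time. On the height of the saddle point, the blind forecast of 40.0 kcal/mol for the barrier in electronic energy above the minimum at the reactant end of the path at ωB97M-V/def2-TZVP//B3LYP-D3(BJ)/def2-SVP in the gas phase came out 5.1 kcal/mol too high. On the distance between the two ends, the blind forecast of 2.10 Å for C7-C2 at the transition state came out 0.05 Å too short, which counts as a hit. On the place of the saddle point along the path, the blind forecast that the transition state would be late does not hold: the saddle point is central.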